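As drawn, the two reactants carry their substituents directly on the reacting atoms. In `CC(=O)[C:6]#[N+:1][O-:9]` the carbon C6 bears an acetyl group and is triply bonded to N1, which holds a formal positive charge and is bonded to O9, the atom with the formal negative charge. In `CS[C:8]#[C:3]C` the triple bond joins C3, which bears a methyl group, to C8, which bears a methylsulfanyl group. The product `CS[c:8]1[o:9][n:1][c:6](C(C)=O)[c:3]1C` is a ring of five atoms in which the acetyl group, the methyl group and the methylsulfanyl group stand on three neighbouring ring carbons.

Comparing the two sides of the equation shows what has to happen. Two bonds form: C6-C3 is a new bond between the carbon ends of the two molecules, and O9-C8 is a new bond that joins the oxygen to the carbon bearing sulfur. The reacting atoms form a ring of five atoms at the transition state. In the drawn structures the triple bonds of both reactants are gone in the product, each replaced by a ring bond.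

The structures leave several things open. How high is the barrier? Where on the path does the transition state lie? Do the two new bonds appear in one motion, or does one of them run its course while the other waits? These questions are taken up by following the computed path from the reactant end to the product end.

Two conventions are needed. On terms, by bond order is meant the Wiberg bond order in the IAO basis, by charge the IAO charge. On energies, what follows is electronic energy at B3LYP-D3(BJ)/def2-SVP in the gas phase wherever nothing else is named, with each barrier counted from the complex of the two partners.

The top of the path comes out as a 15.2 kcal/mol barrier in electronic energy above the complex of the two partners at B3LYP-D3(BJ)/def2-SVP in the gas phase. A single-point evaluation on the same geometries yields a 20.3 kcal/mol barrier in electronic energy above the complex of the two partners at ωB97M-V/def2-TZVP//B3LYP-D3(BJ)/def2-SVP in the gas phase. As for its position, the transition state comes at 12% of the stretch of the path in which the bonds change.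

Beyond the top, the thing to look at is the pair of distances that must become ring bonds, one between the two carbons and one between oxygen and the sulfur-bearing carbon. In the calculation, 26% into the stretch of the path in which the bonds change, the electronic energy at B3LYP-D3(BJ)/def2-SVP in the gas phase stands at 6.6 kcal/mol above the complex of the two partners; C6-C3 is 1.60 Å long (bond order 0.82), O9-C8 is 3.31 Å long (0.15).

The next matter of interest is the oxygen end of the three-atom unit and its distance to the carbon it must reach, read beside the state of the carbon-carbon contact at the same place. 76% into that stretch the energy stands at -9.3 kcal/mol; C6-C3 is 1.49 Å long (bond order 0.99), O9-C8 is 2.15 Å long (0.42).

What remains is the question of sequence, which the analysis of the bond orders along the whole path settles directly: along the path C6-C3 changes before O9-C8.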